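`CS(=O)(=O)[N:5]=[N+:8]=[N-:1].CNC(=O)[CH:7]=[CH2:6]`

I start with the ring of five atoms in which the bonds change: N1, N8, N5, C6 and C7. I write the step out in full: `CS(=O)(=O)[N:5]=[N+:8]=[N-:1].CNC(=O)[CH:7]=[CH2:6]>>CNC(=O)[C@H:7]1[N:1]=[N:8][N:5](S(C)(=O)=O)[CH2:6]1`. As drawn, from left to right, this step is a 1,3-dipolar cycloaddition of an azide to an alkene.

Now I read the drawing, atom by atom. N5 carries the methylsulfonyl group. N8 is the middle nitrogen, with a formal positive charge. N1 is the end nitrogen, with a formal negative charge. On the other molecule, C7 carries the methylamide group and C6 is the bare methylene end. I connect the ends. N5-C6 forms. N1-C7 forms. That makes two new bonds and closes the ring. C6-C7 drops to a single bond. N5-N8 drops to a single bond. I have the bonds, so I move on to the saddle point between the two ends. In the optimised saddle point the amide carbonyl group is s-cis: its oxygen stands on the same side of its bond to C7 as the double bond C6-C7.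

Three questions are open. How high is this saddle point? Which number do I call its barrier, if the level of theory changes? And where does the step end?

I need an energy now, so I fix the convention. Energies are given in electronic energy at ωB97M-V/def2-TZVP//B3LYP-D3(BJ)/def2-SVP in the gas phase and a barrier is counted from the separated molecules, unless something else is named. For this saddle point the calculation gives a barrier of 14.5 kcal/mol above the separated molecules, in electronic energy at ωB97M-V/def2-TZVP//B3LYP-D3(BJ)/def2-SVP in the gas phase.

That is one saddle point and one number for it so far. I hold the structures still and change only the level. On the geometries optimised at B3LYP-D3(BJ)/def2-SVP, the saddle point's and those of the minima on both sides, the barrier in electronic energy above the separated molecules in the gas phase comes to 6.8 kcal/mol at B3LYP-D3(BJ)/def2-SVP, 14.7 kcal/mol at B3LYP/6-31G(d), 6.1 kcal/mol at B3LYP-D3(BJ)/6-31G(d), 12.0 kcal/mol at B3LYP-D3(BJ)/def2-TZVP and 14.5 kcal/mol at ωB97M-V/def2-TZVP.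

I now compare each level with the one the geometries came from. I take them one at a time. From B3LYP-D3(BJ)/def2-SVP to B3LYP/6-31G(d)//B3LYP-D3(BJ)/def2-SVP the barrier, counted from the separated molecules, rises by 7.9 kcal/mol; both barriers are in electronic energy in the gas phase. I go to the next one. From B3LYP-D3(BJ)/def2-SVP to B3LYP-D3(BJ)/6-31G(d)//B3LYP-D3(BJ)/def2-SVP the barrier, counted from the separated molecules, moves by 0.7 kcal/mol: the two values count as about the same; both barriers are in electronic energy in the gas phase. One comparison remains. From B3LYP-D3(BJ)/def2-SVP to B3LYP-D3(BJ)/def2-TZVP//B3LYP-D3(BJ)/def2-SVP the barrier, counted from the separated molecules, rises by 5.2 kcal/mol; both barriers are in electronic energy in the gas phase.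

That leaves the last question. I follow the path to its end, the closed ring `CNC(=O)[C@@H:7]1[CH2:6][N:5](S(C)(=O)=O)[N:8]=[N:1]1`. In it N1 is bonded to C7 and N5 to C6, and N5 still holds the methylsulfonyl group.

The step has a reaction energy of -17.8 kcal/mol between the minima at the two ends of the path, in electronic energy at B3LYP-D3(BJ)/def2-SVP in the gas phase.

The step carries a reaction energy of -23.3 kcal/mol between the minima at the two ends of the path, in electronic energy at ωB97M-V/def2-TZVP//B3LYP-D3(BJ)/def2-SVP in the gas phase.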